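Start with the drawing, and look at what sits on the reacting atoms: `CO[C:4](=O)[CH-:3][N+:2](C)(C)[CH2:1][C:5](C)=[CH2:9]>>CO[C:4](=O)[C@H:3]([CH2:9][C:5](C)=[CH2:1])[N:2](C)C`. As drawn, from left to right, this step is a [2,3]-sigmatropic rearrangement of an allylic sulfonium or ammonium ylide. What do you see in the reactant, `[CH2:9]=[C:5](C)[CH2:1][N+:2](C)(C)[CH-:3][C:4](=O)OC`? One molecule, neutral overall, with two formal charges on neighbouring atoms. N2 bears the positive one and is bonded to two methyl groups, to C3 and to C1. C3 bears the negative one, and it holds one hydrogen and the ester group, whose carbonyl carbon is C4. C1 is a methylene carbon joined to C5. C5 has a methyl group and a double bond to C9, a methylene end. And the product, `[CH2:1]=[C:5](C)[CH2:9][C@@H:3]([C:4](=O)OC)[N:2](C)C`? It is a neutral amine with no formal charges, and N2 has three bonds: to its two methyl groups and to C3. Which bonds are new, and which are gone? C3-C9 forms, and C1-N2 breaks. What happens to the double bond? C1-C5 rises to a double bond, and C5-C9 drops to a single bond. C1 is the methylene end on this side, and C9 is a methylene carbon between C3 and C5. C3 holds four different groups here: the hydrogen, the ester group, the dimethylamino group and C9, and the product is drawn with one configuration at that carbon.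

All energies are electronic energies in the gas phase; the two levels differ in how the energy is computed, not in the structures: the geometries are those of B3LYP-D3(BJ)/def2-SVP; reaction energies are differences between the reactant and the product, each at its lowest located minimum. At B3LYP-D3(BJ)/def2-SVP this step's reaction energy is -38.1 kcal/mol; at B3LYP-D3(BJ)/def2-TZVP it is -36.3 kcal/mol; the shift is +1.8 kcal/mol. For this class (43 counted steps), the same change of level shifts the reaction energy by +5.6 kcal/mol in the median, by +1.6 kcal/mol to +6.2 kcal/mol in eight of ten; this step is among those counted and lies inside that span. For a further step in this class, the reaction energy at B3LYP-D3(BJ)/def2-TZVP is estimated as the one at B3LYP-D3(BJ)/def2-SVP plus 5.6 kcal/mol, give or take 4.0 kcal/mol, that span's farthest reach from its median; such a margin covers the move from one level to the other and says nothing of the error left at the second. For this step the rule yields -38.1 kcal/mol plus 5.6 kcal/mol, that is -32.5 kcal/mol; the calculation at B3LYP-D3(BJ)/def2-TZVP has -36.3 kcal/mol; the two values lie 3.8 kcal/mol apart, inside the margin.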